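`CC(=O)[C:5]#[N+:1][O-:2].C[C:8](C(F)(F)F)=[O:3]`

Two new bonds to make, C5-O3 and O2-C8, and two drawn multiple bonds that lose order, C5-N1 and O3-C8, all in `CC(=O)[C:5]#[N+:1][O-:2].C[C:8](C(F)(F)F)=[O:3]>>CC(=O)[C:5]1=[N:1][O:2][C@@:8](C)(C(F)(F)F)[O:3]1`. As drawn, from left to right, this step is a 1,3-dipolar cycloaddition of a nitrile oxide to a carbonyl group.

Left-hand molecule, `CC(=O)[C:5]#[N+:1][O-:2]`: three atoms carry the dipole, namely C5, N1 and O2. C5 is triply bonded to N1, N1 carries the formal positive charge and a single bond to O2, and O2 carries the formal negative charge. C5 has one other neighbour, the carbonyl carbon of an acetyl group, and that group has no bond on the list of changes. The partner, `C[C:8](=[O:3])C(F)(F)F`, is trifluoroacetone, a ketone. C8 is its carbonyl carbon, double-bonded to O3, and it bears a methyl group and a trifluoromethyl group. Neither C5 nor C8 carries a hydrogen.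

The pairing as drawn: the carbon end of the dipole, C5, goes to the carbonyl oxygen O3, and the oxygen end, O2, goes to the carbonyl carbon C8. C5-O3 is a new bond at one end, O2-C8 a new bond at the other. O3-C8 drops to a single bond. C5-N1 is drawn triple on the left and double on the right.

New in the product is a five-membered ring of C5, N1, O2, C8 and O3, with the formal charges gone. C5 now bears the acetyl group, O3 and its double bond to N1. C8 now bears the methyl group, the trifluoromethyl group, O2 and O3, and it is drawn with a defined configuration.

Geometries from B3LYP-D3(BJ)/def2-SVP; on them electronic energies in the gas phase, barriers from the separated molecules. This step's barrier is 12.1 kcal/mol at M06-2X/def2-TZVP and 8.8 kcal/mol at ωB97M-V/def2-TZVP: it moves by -3.3 kcal/mol. Eight of ten of the 42 steps of its class computed alike show a move between -3.6 kcal/mol and -2.8 kcal/mol, with a median of -3.3 kcal/mol: this step lies inside that span. The barrier at M06-2X/def2-TZVP with the class's median added came within 0.5 kcal/mol of the barrier at ωB97M-V/def2-TZVP in eight of ten or more of these steps: allow for as much on a next step of the class. For this step too the sum came within the allowance: 8.8 kcal/mol, 0.0 kcal/mol from its barrier at ωB97M-V/def2-TZVP; with nothing added the two barriers lie 3.3 kcal/mol apart; this step is one of the 42 steps counted.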